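How far along its path does the saddle point of this step lie, and where does that place stand among the steps of its class? Begin at the reactant end of the path, where no bond has started to change yet. The reaction as drawn is `N#CC[N:2]=[N+:3]=[N-:1].C/[CH:6]=[CH:8]\C#N>>C[C@@H:6]1[N:2](CC#N)[N:3]=[N:1][C@@H:8]1C#N`. As drawn, from left to right, this step is a 1,3-dipolar cycloaddition of an azide to an alkene.

The azide is `N#CC[N:2]=[N+:3]=[N-:1]`. Its three nitrogens form a chain: N2 carries the carbon substituent, N3 is the central atom with the formal positive charge, and N1 is the terminal atom with the formal negative charge. The substituent on N2 is a methylene group that bears a cyano group. The alkene is `C/[CH:6]=[CH:8]\C#N`. Its double bond joins C6 and C8. C6 carries a methyl group and one hydrogen, C8 carries a cyano group and one hydrogen, and as drawn the methyl and cyano groups stand cis across the double bond. The step thus holds two cyano groups: one directly on the reacting carbon C8, the other on the methylene group attached to the reacting nitrogen N2.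

Two bonds form, both between the two molecules. N2-C6 joins the substituted end of the azide to the carbon with the methyl group, and N1-C8 joins the terminal nitrogen to the carbon with the cyano group. C6-C8 drops to a single bond, and N2-N3 drops to a single bond. N3-N1 is drawn as a double bond on both sides of the scheme. The formal charges on N3 and N1 are absent from the product as drawn.

The product is `C[C@@H:6]1[N:2](CC#N)[N:3]=[N:1][C@@H:8]1C#N`, a triazoline: a five-membered ring that runs through N2, N3, N1, C8 and C6 and closes back on N2. The methylene group with its cyano group stays on N2 outside the ring, the methyl group stays on C6, the cyano group stays on C8, and N3 and N1 carry no substituent. C6 and C8 are both stereocentres as drawn.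

Between these two ends lies the saddle point, where the reacting atoms N2, N3, N1, C8 and C6 form a ring of five atoms.

A bond's progress is the share made of its change in Wiberg bond order from end to end of the path; the energies, electronic, in the gas phase, at B3LYP-D3(BJ)/def2-SVP, count from the complex of the two partners. The step has a barrier of 19.2 kcal/mol and a reaction energy of -17.1 kcal/mol. The saddle point has N2-C6 at 2.07 Å (bond order 0.37) and N1-C8 at 2.24 Å (bond order 0.32). The 434 steps of its class, computed alike, have a median of 35% for how far the two forming bonds have come at the saddle point, and eight of ten lie between 26% and 39%; here it is 36% on the mean: this step lies inside that span. Cut in two at their median reaction energy, -21.0 kcal/mol, these steps part so: the more downhill half has its saddle points at a median of 34%, the other half at 37%: in this class the bonds have come less far at the saddle points of the more downhill steps; this step is of the less downhill half. Beside two other classes computed alike, from the most downhill on, each with its median reaction energy and the median of how far the bonds have come at its saddle points: a 1,3-dipolar cycloaddition of an azide to an alkyne, 145 steps: -66.6 kcal/mol, 22%; this step's class, 434 steps: -21.0 kcal/mol, 35%; a loss of carbon monoxide from a pyrrole-2,3-dione to an imidoylketene, 49 steps: +39.7 kcal/mol, 75%. A next step of this step's class has 9 points to allow for around the class's median: eight of ten or more of its steps keep within that; less far the more downhill that next step is. At the more reliable ωB97M-V/def2-TZVP the median reaction energy for the loss of carbon monoxide from a pyrrole-2,3-dione to an imidoylketene would be about +31 kcal/mol in place of +39.7 kcal/mol.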